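`c1ccc([N-:8][N+:9]#[CH:5])cc1.c1coc(C[C:6]#[CH:4])n1>>c1ccc(-[n:8]2[n:9][cH:5][c:6](Cc3ncco3)[cH:4]2)cc1`

`c1ccc([N-:8][N+:9]#[CH:5])cc1.FC(F)(F)C[C:6]#[CH:4]>>FC(F)(F)C[c:6]1[cH:5][n:9][n:8](-c2ccccc2)[cH:4]1`

The two reactions drawn here belong to one class: read from left to right, each is a 1,3-dipolar cycloaddition of a nitrile imine to an alkyne.

Between the two reactions a single group is exchanged: the oxazol-2-yl member carries an oxazole ring, joined through the ring carbon that lies between its oxygen and its nitrogen, where the trifluoromethyl member carries a trifluoromethyl group. The nitrile imine is the same molecule in both members. It holds a chain of three atoms, C5, N9 and N8, with a hydrogen on C5, a phenyl group on N8, a formal positive charge on N9 and a formal negative charge on N8; C5-N9 is drawn as a triple bond. The partner in each member is a terminal alkyne, with a hydrogen on C4 and a methylene group on C6, and C6-C4 is drawn as a triple bond. In both members two bonds form, C5-C6 and N8-C4, and no bond breaks as drawn. C5-N9 and C6-C4 stay in place as bonds of the new ring. The methylene carbon is a neighbour of C6 and takes part in no bond change itself; the exchanged group is attached to this methylene carbon, two bonds from C6. Each product is a pyrazole, a five-membered ring of N8, N9, C5, C6 and C4, with the phenyl group on N8 and the methylene group, bearing the exchanged group, on C6.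

One set of geometries, from the gas phase, serves both media; two barriers that lie 1.0 kcal/mol or less apart count as too close to call; the numbers compared are electronic energies at B3LYP-D3(BJ)/def2-SVP; a barrier means, for both members, the height above the separated molecules. The oxazol-2-yl member comes to a barrier of 3.2 kcal/mol in the gas phase, the trifluoromethyl member to one of 5.5 kcal/mol; the gap is 2.3 kcal/mol, and the lower barrier is the oxazol-2-yl member's. The barriers in a conductor-like polarizable continuum model of acetonitrile are 6.5 kcal/mol for the oxazol-2-yl member and 6.9 kcal/mol for the trifluoromethyl member: 0.4 kcal/mol apart, and so too close to call. From the gas phase to the conductor-like model of acetonitrile the oxazol-2-yl member's barrier moves by +3.3 kcal/mol and the trifluoromethyl member's by +1.4 kcal/mol; the gap between the two, counted as the trifluoromethyl member's barrier less the oxazol-2-yl member's, changes from +2.3 kcal/mol to +0.4 kcal/mol, by 1.9 kcal/mol. Over 83 counted pairs, made of 97 reactions of this class, barriers move by 2.0 kcal/mol in the median, gaps by 0.3 kcal/mol, each taken without its sign; in eight of ten pairs the gap moves by 0.8 kcal/mol at most; 36 of the pairs have a gap that is called in the gas phase: in the conductor-like model of acetonitrile the order is kept in 30 of these, turned round in none and too close to call in 6; this pair is one of those counted. For a further pair of this class, the gap in the gas phase stands for the gap in the conductor-like model of acetonitrile, give or take 0.8 kcal/mol in eight cases of ten; against a gap's 0.3 kcal/mol, a barrier's own median move is 2.0 kcal/mol: twice as much or more; none of these numbers says how accurate the continuum model is. With 1.9 kcal/mol, the move of this pair's gap lies beyond the allowance of 0.8 kcal/mol; the order of the two is called in the gas phase and too close to call in the conductor-like model of acetonitrile.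

How often such an estimate holds was counted on some computed cases of the class; for further cases it may hold less often.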